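Start with the nitrile oxide `[O-:5][N+:9]#[C:1]C(F)(F)F`. Its carbon C1 carries a trifluoromethyl group and is drawn with a triple bond to N9, which bears a formal plus charge and holds O5, with a formal minus charge. The partner is the ketone `C[C:3](=[O:6])C(F)F`, whose carbonyl carbon C3 carries a methyl group and a difluoromethyl group, and whose oxygen is O6.

The reaction as drawn is `FC(F)(F)[C:1]#[N+:9][O-:5].C[C:3](C(F)F)=[O:6]>>C[C@@:3]1(C(F)F)[O:5][N:9]=[C:1](C(F)(F)F)[O:6]1`. As drawn, from left to right, this step is a 1,3-dipolar cycloaddition of a nitrile oxide to a carbonyl group.

Two new bonds form, C1-O6 and O5-C3, and they close a ring of five atoms. In the drawn product, C1 and N9 are joined by a double bond, and C3 and O6 by a single bond.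

How high is the saddle point between these two ends? From which starting point is that height counted, and with which method? Here the level is ωB97M-V/def2-TZVP//B3LYP-D3(BJ)/def2-SVP in the gas phase, energies are told in electronic energy and a barrier is measured from the separated molecules, save where something else is named. The calculation gives a 13.7 kcal/mol barrier at ωB97M-V/def2-TZVP//B3LYP-D3(BJ)/def2-SVP in the gas phase, in electronic energy, above the separated molecules.

The two partners can also sit together as a complex at the reactant end of the path, and that minimum is a starting point of its own. This choice brings an 18.2 kcal/mol barrier at ωB97M-V/def2-TZVP//B3LYP-D3(BJ)/def2-SVP in the gas phase, in electronic energy, above the complex of the two partners.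

Now turn to the method that supplied the structures, where the two starting points can be set side by side. There, counted from the complex of the two partners the barrier in electronic energy at B3LYP-D3(BJ)/def2-SVP in the gas phase is 6.6 kcal/mol higher than counted from the separated molecules. One caution: in a basis of this size each partner borrows the other's basis functions once the two are close, which lowers the complex and the transition state by a few kcal/mol against the separated molecules (basis-set superposition).

Next, hold the structures still and change only the method. Across the methods, keeping the structures of the saddle point and of the minima on both sides as B3LYP-D3(BJ)/def2-SVP gave them, the barrier in electronic energy above the separated molecules in the gas phase is 11.2 kcal/mol at B3LYP-D3(BJ)/def2-SVP, 14.5 kcal/mol at B3LYP/6-31G(d), 9.2 kcal/mol at B3LYP-D3(BJ)/6-31G(d), 14.3 kcal/mol at ωB97X-D/def2-SVP and 13.7 kcal/mol at ωB97M-V/def2-TZVP. Each entry can then be read against the method behind the geometries. Taken one at a time, going from B3LYP-D3(BJ)/def2-SVP to B3LYP/6-31G(d)//B3LYP-D3(BJ)/def2-SVP, in electronic energy in the gas phase, raises the barrier, counted from the separated molecules, by 3.3 kcal/mol, while going from B3LYP-D3(BJ)/def2-SVP to B3LYP-D3(BJ)/6-31G(d)//B3LYP-D3(BJ)/def2-SVP, in electronic energy in the gas phase, lowers the barrier, counted from the separated molecules, by 2.0 kcal/mol. Likewise, going from B3LYP-D3(BJ)/def2-SVP to ωB97X-D/def2-SVP//B3LYP-D3(BJ)/def2-SVP, in electronic energy in the gas phase, raises the barrier, counted from the separated molecules, by 3.1 kcal/mol.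

The surrounding medium comes last. For acetonitrile, going from the gas phase to a conductor-like polarizable continuum model of acetonitrile at B3LYP-D3(BJ)/def2-SVP, in electronic energy, raises the barrier, counted from the separated molecules, by 1.9 kcal/mol, and going from the gas phase to the SMD (solvation model based on density) continuum model of acetonitrile at B3LYP-D3(BJ)/def2-SVP, in electronic energy, raises the barrier, counted from the separated molecules, by 1.9 kcal/mol. For toluene, going from the gas phase to a conductor-like polarizable continuum model of toluene at B3LYP-D3(BJ)/def2-SVP, in electronic energy, raises the barrier, counted from the separated molecules, by 1.1 kcal/mol, and going from the gas phase to the SMD (solvation model based on density) continuum model of toluene at B3LYP-D3(BJ)/def2-SVP, in electronic energy, raises the barrier, counted from the separated molecules, by 1.9 kcal/mol.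

Where does the step lead once the ring has closed? The step has a reaction energy of -29.1 kcal/mol at B3LYP-D3(BJ)/def2-SVP in the gas phase, in electronic energy, between the minima at the two ends of the path. It also shows a reaction energy of -38.9 kcal/mol at ωB97M-V/def2-TZVP//B3LYP-D3(BJ)/def2-SVP in the gas phase, in electronic energy, between the minima at the two ends of the path.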